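Which groups sit on the reacting atoms in `Clc1ccccc1[C:9](=[O:4])[SiH3:6]>>Clc1ccccc1[C:9][O:4][SiH3:6]`? C9 carries three neighbours as drawn: O4 by a double bond, Si6 by a single bond, and a carbon of a benzene ring by a single bond. Si6 carries three hydrogens besides C9, and O4 has no neighbour but C9. On the ring carbon next to the one joined to C9 stands a chlorine atom.

As drawn, from left to right, this step is a 1,2-shift of silicon from carbon to oxygen in an acylsilane.

What is the reactant as a molecule? `[O:4]=[C:9]([SiH3:6])c1ccccc1Cl` is a benzene ring with two substituents on neighbouring ring carbons: the chlorine atom and a carbonyl group whose carbon, C9, also holds the silyl group on Si6. The remaining four ring carbons carry hydrogen. The step has one reactant and one product, and no second molecule takes part as drawn.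

Which bonds change between the labelled atoms? Si6-C9 breaks, Si6-O4 forms, and C9-O4 drops to a single bond. These three changes belong to the same step. The three hydrogens stay on Si6 as drawn, the chlorine atom stays on its ring carbon, and C9 stays joined to the ring.

What is new in the product? `[SiH3:6][O:4][C:9]c1ccccc1Cl` has the new bond Si6-O4, so O4 now bears C9 and Si6. C9 now bears two neighbours as drawn, O4 and the ring carbon, and stands as a carbene carbon. Si6 bears O4 and its three hydrogens.

Geometries from B3LYP-D3(BJ)/def2-SVP; on them electronic energies in the gas phase, barriers from the reactant at its lowest located minimum.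

-4.1 kcal/mol: by so much this step's barrier moves from B3LYP-D3(BJ)/def2-SVP, 35.2 kcal/mol, to B3LYP-D3(BJ)/def2-TZVP, 31.1 kcal/mol. For that change the class's median is -3.6 kcal/mol over 77 steps computed alike; eight of ten lie between -4.1 kcal/mol and -3.2 kcal/mol; this step lies at the lower edge of that span. The barrier at B3LYP-D3(BJ)/def2-SVP with the class's median added came within 0.5 kcal/mol of the barrier at B3LYP-D3(BJ)/def2-TZVP in eight of ten or more of these steps: allow for as much on a next step of the class. For this step too the sum came within the allowance: 31.6 kcal/mol, 0.5 kcal/mol from its barrier at B3LYP-D3(BJ)/def2-TZVP; taken as it is, the barrier at B3LYP-D3(BJ)/def2-SVP misses that at B3LYP-D3(BJ)/def2-TZVP by 4.1 kcal/mol; this step is one of the 77 steps counted.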